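In `[N-:7]=[N+:4]=[O:3].CC/[CH:9]=[CH:2]/C>>CC[C@H:9]1[O:3][N:4]=[N:7][C@@H:2]1C`, a methyl group sits on C2 and an ethyl group on C9, and each of these two alkene carbons also bears one hydrogen, with the C9-C2 double bond drawn trans. The step drawn here, read from left to right, is a 1,3-dipolar cycloaddition of nitrous oxide to an alkene. Nitrous oxide, `[N-:7]=[N+:4]=[O:3]`, is drawn as a chain of three atoms: N7 at one end with a formal negative charge, N4 in the middle with a formal positive charge, and O3 at the other end, with a double bond on each side of N4. Two bonds form: O3-C9 at the ethyl-bearing carbon and N7-C2 at the methyl-bearing carbon. C9-C2 drops to a single bond, and O3-N4 drops to a single bond. The product `CC[C@H:9]1[O:3][N:4]=[N:7][C@@H:2]1C` has a new ring through C9, O3, N4, N7 and C2 and carries no formal charge; C9 now bears O3, the ethyl group and a hydrogen, while C2 bears N7, the methyl group and a hydrogen. In the steps of this class two molecules meet at the saddle point; either barrier is a height above the separated molecules; energies, harmonic frequencies and geometries are from B3LYP-D3(BJ)/def2-SVP, gas phase. The zero-point energy is the vibrational energy left at absolute zero; the saddle point's share less the starting point's is added to the electronic barrier. +1.1 kcal/mol: that is the correction of this step, whose barrier is 22.8 kcal/mol in electronic energy and 23.9 kcal/mol with zero-point energy. +1.0 kcal/mol is the median correction over 284 of the class's steps, and +0.7 kcal/mol to +1.2 kcal/mol holds four in five of them; the step told here lies inside that range. Adding 1.0 kcal/mol to the electronic barrier of each of these steps gave the one with zero-point energy to within 0.3 kcal/mol in at least four cases in five: the margin to keep. Here: 23.8 kcal/mol by the sum, 23.9 kcal/mol by the calculation: 0.1 kcal/mol apart, inside the margin.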